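`COC(=O)[C@]1(OC(C)=O)C[C@@H:5]2[N:1]=[N:4][C@@:7]1(C)[N:2]=[N:8]2`

The two carbons at the centre of this step differ in what sits on them. C7 bears a methyl group and is bonded to the ring carbon that holds the methyl ester and the acetoxy group, while C5 bears one hydrogen and is bonded to a methylene group. Each of these two carbons also holds two nitrogen atoms: N1 and N8 on C5, N4 and N2 on C7. N1 and N4 are doubly bonded to each other, as are N2 and N8. The step as drawn is `COC(=O)[C@]1(OC(C)=O)C[C@@H:5]2[N:1]=[N:4][C@@:7]1(C)[N:2]=[N:8]2>>COC(=O)[C@]1(OC(C)=O)C[CH:5]=[N:1][N:4]=[C:7]1C.[N:8]#[N:2]`. The step drawn here, read from left to right, is a retro-Diels-Alder loss of dinitrogen from the bicyclic adduct of an azine and an alkene. Two bonds break, C7-N2 and N8-C5, and N2 and N8 leave as dinitrogen. In the remaining ring, C5-N1 rises to a double bond, C7-N4 rises to a double bond, and N1-N4 drops to a single bond.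

From the structures alone one would expect the two breaking bonds to behave differently. The forecaster reasoned that the fully substituted C7 would stabilise developing radical or cationic character better than C5 would. It expected C7-N2 to lengthen first and N8-C5 to let go only after the saddle. The forecaster concluded that the path would run in two stages through a single transition state. The forecaster judged that one bond largely broken and the other still holding would place that transition state centrally. The forecaster reasoned that two carbon-nitrogen single bonds would have to break before the new triple bond and double bonds repaid the cost, and it expected the substitution at C7 and the neighbouring azo bridge to lower the barrier somewhat.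

The calculation allows the path itself to be followed. Energies are given in electronic energy at B3LYP-D3(BJ)/def2-SVP in the gas phase, unless something else is named, and a barrier is counted from the minimum at the reactant end of the path. Charges are IAO charges and bond orders are Wiberg bond orders in the IAO basis. The bonds to look at are C7-N2 and N8-C5. At 1% of the stretch of the path in which the bonds change the electronic energy at B3LYP-D3(BJ)/def2-SVP in the gas phase is 1.4 kcal/mol above the minimum at the reactant end of the path, with C7-N2 at 1.56 Å (bond order 0.89), N8-C5 at 1.52 Å (0.92).

Where does the transition state lie? The transition state lies at 29% of the stretch of the path in which the bonds change. How far have the two breaking bonds changed there? The blind forecast that the transition state would be central holds: the two breaking bonds have made 41% of their change in bond order at the transition state, on average: by that measure (under 40% early, over 60% late) it is central; where it lies on the way, in per cent of the stretch, is another measure.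

Do C7-N2 and N8-C5 change together or one after the other? The blind forecast that C7-N2 would change before N8-C5 along the path does not hold: along the path C7-N2 and N8-C5 change together. The two bonds can also be read one at a time. C7-N2 is half changed at 34% of the stretch of the path in which the bonds change, and N8-C5 is half changed at 35% of that stretch. At the saddle itself, C7-N2 and N8-C5 are about equally far along at the transition state. Turning to the shape of the path, the blind forecast that the path would run in two stages does not hold: the path runs in one stage.

How high is the saddle? The calculation finds a barrier in electronic energy above the minimum at the reactant end of the path at ωB97M-V/def2-TZVP//B3LYP-D3(BJ)/def2-SVP in the gas phase that comes to 11.3 kcal/mol. Beside that value stands a barrier in electronic energy above the minimum at the reactant end of the path at B3LYP-D3(BJ)/def2-SVP in the gas phase that comes to 8.5 kcal/mol. The blind forecast of 32.0 kcal/mol for the barrier in electronic energy above the minimum at the reactant end of the path at B3LYP-D3(BJ)/def2-SVP in the gas phase was 23.5 kcal/mol too high.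

Past the saddle, the same two bonds, C7-N2 and N8-C5, come back into view. At 51% of the stretch of the path in which the bonds change the electronic energy at B3LYP-D3(BJ)/def2-SVP in the gas phase is 0.9 kcal/mol above the minimum at the reactant end of the path, with C7-N2 at 2.04 Å (bond order 0.26), N8-C5 at 2.02 Å (0.27). At 51% of that stretch the path is not yet at its end: the energy there lies 37.5 kcal/mol above the minimum at the product end of the path. The step as a whole carries a reaction energy of -36.6 kcal/mol in electronic energy between the minima at the two ends of the path at B3LYP-D3(BJ)/def2-SVP in the gas phase.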